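Student: How hard is this step for the substrate and the fluorobenzyl bromide?

Tutor: How high is the saddle point between them, and what does it look like? Begin with the drawing: `n1c[n:7]c2n(ncc2c1N)[C@H]1[C@@H]([C@@H](C=C1)O)O.c1c(ccc(F)c1)[CH2:9][Br:8]>>[C@@H]1([C@@H](O)[C@@H](C=C1)n1ncc2c1[n+:7](cnc2N)[CH2:9]c1ccc(F)cc1)O.[Br-:8]`

As drawn, the step is a substitution of halide by the ring nitrogen of a pyridine-type ring.

Now read the structures, one partner at a time. The substrate joins a six-membered ring to a five-membered ring along a shared edge. An amino group stands on the six-membered ring, and a nitrogen of the five-membered ring carries a third ring, a cyclopentene with two hydroxyl groups. N7 is a ring atom with no hydrogen on it. One of its neighbours is a ring carbon bearing one hydrogen, and the other is a fusion carbon, which is bonded to the nitrogen that carries the cyclopentene. In the fluorobenzyl bromide, C9 bears two hydrogens, Br8 and a benzene ring, and fluorine stands para to C9 on that ring.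

Two bonds change: N7-C9 forms and C9-Br8 breaks. In the product N7 carries a formal positive charge, and bromide is the anion. Two lengths give the scale: C9-Br8 measuring 1.97 Å at the reactant end of the path, and N7-C9 measuring 1.48 Å at the product end of the path.

How long are these two bonds at the transition state, and how straight is the line through the three atoms? The calculated structure shows 1.95 Å for N7-C9 and 2.65 Å for C9-Br8 at the saddle point, with an angle N7-C9-Br8 of 164° in the transition state.

What do those lengths amount to as bonding? Here, Wiberg bond orders and charges were taken from GFN2-xTB. The computation shows an N7-C9 bond order of 0.37 in the transition structure, beside a C9-Br8 bond order of 0.42.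

Which partner supplies the electrons? In the calculation, the substrate has given up charge at the transition state, and the fluorobenzyl bromide has taken up charge at the saddle point.

That leaves the student's question, the height of the step. As for that height, barriers start from the two partners' complex, in gas-phase electronic energy, if nothing else is said. A neural network potential named OrbMol v2 provided both energies and geometries. For this step the calculation arrives at a barrier that comes to 34.6 kcal/mol. The barrier rests on a single starting conformer. The potential imitates ωB97M-V/def2-TZVPD.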